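Let us put on the board what the forecaster could see, and what it could see nothing of. It had the two drawn structures, `C=[C:4]([OH:5])[C:7](C)=[C:8](N)N` going to `C=[C:4]=[C:7](C)[C:8](N)(N)[OH:5]`, the list of bonds that change, the method and the medium. It had no energy, no length and no bond order from any calculation.

We read the drawing together. O5 is the oxygen of a hydroxyl group on C4. C4 is joined to C7, which bears a methyl group, and C7 is joined to C8, which bears two amino groups. In the product the hydroxyl group stands on C8. So C4-O5 breaks and C8-O5 forms. C8-C7 drops to a single bond, and C4-C7 rises to a double bond, which leaves C4 as the middle carbon of an allene. The four reacting atoms, O5, C4, C7 and C8, close a ring of four at the transition state.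

Now the reasoning of the forecaster. The forecaster pictured a hydroxyl group migrating across a three-carbon unit, and it thought that no smooth path would be open to such a four-centre shift. It expected the transition state to look like a tight ion pair, with positive charge spread over C4, C7 and C8. The forecaster held that the two amino groups on C8 would carry that charge and would draw the oxygen toward C8. The forecaster reasoned that the oxygen would keep some bonding to both ends as it swings across, so both carbon-oxygen distances should be stretched and close to one another. The forecaster judged the step to be uphill, since conjugation would be traded for an allene and a carbon with three heteroatoms. From that it inferred that the saddle point should lie toward the product side, and that the forming bond should be somewhat shorter than the breaking one. On the barrier, the forecaster argued that the amino groups would ease the heterolysis, but that charge separation with no solvent around should still be costly.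

We turn to what the calculation gives, geometry to begin with. As to the course of the path, the path has a single stage. At the saddle point we find lengths of 1.94 Å for C8-O5 and 1.85 Å for C4-O5 at the transition state. For reference, the calculation puts C4-O5 at 1.38 Å at the reactant end of the path and C8-O5 at 1.43 Å at the product end of the path.

How far have the bonds changed there? A word on definitions: the bond orders are of Wiberg's kind, in the IAO basis and the charges are IAO charges, at B3LYP-D3(BJ)/def2-SVP. The calculation gives a C8-O5 bond order of 0.38 at the transition state and a C4-O5 bond order of 0.44. In the carbon chain it gives a C8-C7 bond order of 1.00 and a C4-C7 bond order of 1.64. As a summary of the two carbon-oxygen bonds, on average the two forming and breaking bonds stand at 49% of their change in bond order. What of the ion pair? For the oxygen the calculation gives -0.48 e on O5 at the reactant end of the path and -0.63 e on O5 at the transition state. For the carbon with the amino groups it gives 0.24 e on C8 at the reactant end of the path and 0.39 e on C8 at the transition state.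

Then the energies, and the convention goes on the board once: what follows is electronic energy at ωB97M-V/def2-TZVP on geometries from B3LYP-D3(BJ)/def2-SVP in the gas phase wherever nothing else is named, with each barrier counted from the minimum at the reactant end of the path. For the climb the calculation gives a barrier of 66.6 kcal/mol in electronic energy above the minimum at the reactant end of the path at ωB97M-V/def2-TZVP//B3LYP-D3(BJ)/def2-SVP in the gas phase. Across the whole step it gives a reaction energy of 18.4 kcal/mol in electronic energy between the minima at the two ends of the path at ωB97M-V/def2-TZVP//B3LYP-D3(BJ)/def2-SVP in the gas phase.

We go through the guesses one by one. On the forming bond, the blind forecast of 1.98 Å for C8-O5 at the transition state came out 0.04 Å too long, which counts as a hit. On the breaking bond, the forecast of 2.05 Å for C4-O5 came out 0.20 Å too long. On where the saddle point lies, the blind forecast that the transition state would be late does not hold: the transition state is central. On the height, the blind forecast of 38.0 kcal/mol for the barrier in electronic energy above the minimum at the reactant end of the path at ωB97M-V/def2-TZVP//B3LYP-D3(BJ)/def2-SVP in the gas phase came out 28.6 kcal/mol too low.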